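`C[N+:4](=[CH2:3])[CH2-:7].C[CH:5]=[CH2:1]>>C[N:4]1[CH2:3][CH2:1][C@H:5](C)[CH2:7]1`

`C/[N+:4]([CH2-:7])=[CH:3]/c1ccc(F)cc1.C[CH:5]=[CH2:1]>>C[N:4]1[CH2:7][C@@H:5](C)[CH2:1][C@@H:3]1c1ccc(F)cc1`

Taken from left to right as drawn, the one reaction is a 1,3-dipolar cycloaddition of an azomethine ylide to an alkene and so is the other.

Both reactions have the same alkene on the left-hand side, with a double bond between C1 and C5 and a methyl group on C5. In both, its partner is an azomethine ylide whose N4 carries a methyl group, a formal positive charge and a double bond to C3, while C7 is a methylene end with a formal negative charge. Each left-hand side consists of these two separate molecules. Each right-hand side is one neutral molecule, built on a saturated five-membered ring of N4, C3, C1, C5 and C7. That ring holds two bonds absent from the left-hand side: C3-C1 and C7-C5 form. C3-N4 drops to a single bond, C1-C5 drops to a single bond, and the formal charges on N4 and C7 are gone. The changed group sits on C3, an atom whose bonds change. In the hydrogen member, C3 carries two hydrogens on the left-hand side and the same two in the ring on the right-hand side. In the 4-fluorophenyl member, one of these hydrogens is replaced by the 4-fluorophenyl group, bonded directly to C3 on both sides of the reaction.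

Either member's reaction energy is a difference between the separate, relaxed molecules of the two sides: right-hand side less left-hand side; the four numbers rest on the structures optimised at B3LYP-D3(BJ)/def2-SVP; lower means more negative or less positive, and a lower member is named only where the two differ by more than 1.0 kcal/mol; the four reaction energies are electronic energies, computed for the gas phase.

For the reaction energy at B3LYP-D3(BJ)/def2-SVP the calculation returns -69.1 kcal/mol for the hydrogen member and -64.6 kcal/mol for the 4-fluorophenyl member; the hydrogen member's reaction energy is the lower of the two, by 4.5 kcal/mol.

Taken at B3LYP-D3(BJ)/def2-TZVP, the reaction energy is -61.8 kcal/mol in the hydrogen member's case and -57.6 kcal/mol in the 4-fluorophenyl member's; the two differ by 4.2 kcal/mol, with the hydrogen member the lower.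

On paper, the 4-fluorophenyl member's reaction forwards and the hydrogen member's backwards add up to an exchange, whose energy is the 4-fluorophenyl member's reaction energy less the hydrogen member's.

As the level changes, the hydrogen member's reaction energy shifts by +7.3 kcal/mol, the 4-fluorophenyl member's by +7.0 kcal/mol; the difference between the two changes by 0.3 kcal/mol, from +4.5 kcal/mol to +4.2 kcal/mol.

From 354 reactions of this class 381 pairs were formed and counted: a pair's difference changes by a median of 0.5 kcal/mol, against 6.7 kcal/mol for a reaction energy alone, both as sizes; in eight pairs out of ten the change is 1.1 kcal/mol or less; 298 pairs can be ranked at B3LYP-D3(BJ)/def2-SVP, and at B3LYP-D3(BJ)/def2-TZVP the ranking is unchanged in 260, reversed in none and lost, as too close, in 38; this pair was itself counted.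

For a pair of the class that was not counted, the difference at B3LYP-D3(BJ)/def2-TZVP can be put equal to the one at B3LYP-D3(BJ)/def2-SVP, a rule that is off by 1.1 kcal/mol or less eight times out of ten; in 260 of the 298 ranked pairs the lower member stays the same; one reaction energy alone shifts by 6.7 kcal/mol in the median, at least double the 0.5 kcal/mol of a difference; the counts compare one setting with the other and give no verdict on either level.

In this pair the difference changes by 0.3 kcal/mol, within the rule's 1.1 kcal/mol; and the hydrogen member keeps the lower reaction energy from B3LYP-D3(BJ)/def2-SVP to B3LYP-D3(BJ)/def2-TZVP.

How often such an estimate holds was counted on some computed cases of the class; for further cases it may hold less often.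

B3LYP-D3(BJ)/def2-TZVP puts the reaction energies too high: on the same geometries ωB97M-V/def2-TZVP gives -73.4 kcal/mol for the hydrogen member and -72.1 kcal/mol for the 4-fluorophenyl member.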